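`O=[N+]([O-])c1ccc([C:9]#[N+:4][O-:2])cc1.COC[CH:1]=[CH2:3]`

Two bonds have to be made: C9-C3 forms and O2-C1 forms. I read the partners off as drawn. One is `O=[N+]([O-])c1ccc([C:9]#[N+:4][O-:2])cc1`, with the chain C9, N4, O2 hanging on a ring that carries a nitro group at the opposite position. The other is `[CH2:3]=[CH:1]COC`, whose alkene carbons are C1 and C3; C1 bears the methoxymethyl group and C3 is the methylene end. C9 goes to C3, O2 goes to C1. I commit to that connectivity and move on.

Then the bonds inside the partners. C9-N4 is drawn triple and drops to a double bond. C3-C1 is drawn double and drops to a single bond. No bond is broken outright. At the transition state the reacting atoms C9, N4, O2, C1 and C3 form a ring of five atoms. The product is `COC[C@@H]1CC(c2ccc([N+](=O)[O-])cc2)=NO1`, with the methoxymethyl group on the carbon next to oxygen.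

Now the questions. How high is the saddle point? And from where do I count it? Two molecules meet here, and they can form a complex on the way. That gives me two starting points for one and the same saddle point. Does the number also depend on the level used on the fixed geometries? And on the medium?

I need a convention before any energy: energies are given in electronic energy at ωB97M-V/def2-TZVP//B3LYP-D3(BJ)/def2-SVP in the gas phase, unless something else is named, and a barrier is counted from the separated molecules. On that footing the calculation finds a 10.9 kcal/mol barrier in electronic energy above the separated molecules at ωB97M-V/def2-TZVP//B3LYP-D3(BJ)/def2-SVP in the gas phase.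

Next, the other starting point. With the same saddle point, the computed value is an 18.0 kcal/mol barrier in electronic energy above the complex of the two partners at ωB97M-V/def2-TZVP//B3LYP-D3(BJ)/def2-SVP in the gas phase. I keep both numbers and label each by its zero.

How far apart do the two zeros lie at the level of the geometry itself? There, counted from the complex of the two partners the barrier in electronic energy at B3LYP-D3(BJ)/def2-SVP in the gas phase is 9.9 kcal/mol higher than counted from the separated molecules. Keep basis-set superposition in mind: with a double-zeta basis, partners that sit close use each other's basis functions, so the complex and the saddle point both come out a few kcal/mol too low relative to the separated molecules.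

Now the levels. I hold the geometries fixed and change only the method: with the saddle point and the minima on both sides kept as optimised at B3LYP-D3(BJ)/def2-SVP, the barrier in electronic energy above the separated molecules in the gas phase comes to 6.0 kcal/mol at B3LYP-D3(BJ)/def2-SVP, 6.6 kcal/mol at PBE0-D3(BJ)/def2-SVP, 8.7 kcal/mol at PBE0-D3(BJ)/def2-TZVP, 12.7 kcal/mol at ωB97X-D/def2-TZVP and 10.9 kcal/mol at ωB97M-V/def2-TZVP. I go through the shifts one at a time. To begin, set against B3LYP-D3(BJ)/def2-SVP, PBE0-D3(BJ)/def2-SVP//B3LYP-D3(BJ)/def2-SVP moves the barrier, counted from the separated molecules, by 0.6 kcal/mol, which counts as about the same, both in electronic energy in the gas phase. Then the triple-zeta variant of that functional: set against B3LYP-D3(BJ)/def2-SVP, PBE0-D3(BJ)/def2-TZVP//B3LYP-D3(BJ)/def2-SVP raises the barrier, counted from the separated molecules, by 2.8 kcal/mol, both in electronic energy in the gas phase. One further entry: set against B3LYP-D3(BJ)/def2-SVP, ωB97X-D/def2-TZVP//B3LYP-D3(BJ)/def2-SVP raises the barrier, counted from the separated molecules, by 6.8 kcal/mol, both in electronic energy in the gas phase.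

The medium is what remains, and the computed result is that going from the gas phase to a conductor-like polarizable continuum model of acetonitrile at B3LYP-D3(BJ)/def2-SVP, in electronic energy, raises the barrier, counted from the separated molecules, by 2.0 kcal/mol.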